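Reading the drawing for this one: `c1(ccc(C2=Nc3c(N)nc(N)nc3N[C@H](C2)c2c(Cl)n[c:7](s2)[Cl:8])cc1)OC.C[S-:9]>>C1C(c2ccc(OC)cc2)=Nc2c(nc(nc2N[C@H]1c1s[c:7]([S:9]C)nc1Cl)N)N.[Cl-:8]`. The substrate holds a five-membered ring of one sulfur, one nitrogen and three carbons. C7 is the ring carbon between that sulfur and that nitrogen, and it bears Cl8. The ring carbon on the far side of the nitrogen bears a second chlorine, and the ring carbon next to the sulfur bears the fused ring system. S9 is the sulfur of the methanethiolate, with a methyl group and the formal negative charge. C7-S9 forms and C7-Cl8 breaks, and Cl8 leaves as chloride.

In kind, the step is an attack of an anion on an aromatic carbon that carries a halogen.

Now the forecast from the structures alone. The forecaster reasoned that chloride was the better leaving group and the thiolate the stronger base. It expected C7-S9 in the transition structure to be noticeably longer than its final single-bond value. It expected C7-Cl8 in the transition state to be clearly stretched from its value in the reactant. The forecaster thought the thiolate would be stabilised by contacts with acidic ring and amino hydrogens. It reasoned that giving up part of those contacts at C7 would raise the barrier. The forecaster judged the thiolate a soft and moderately reactive nucleophile toward a ring carbon. It expected the ring to lose part of its aromatic character at the transition state. Against this, it argued that a bare anion should be strongly nucleophilic. The forecaster concluded with one estimate from that balance.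

What about the geometry? The two reacting bonds come out with C7-S9 of length 2.63 Å and C7-Cl8 at 1.74 Å in the transition state. For the forming bond, the forecast of 2.20 Å for C7-S9 was 0.43 Å too short. The guess of 2.00 Å for C7-Cl8 proved 0.26 Å too long. For comparison, the calculation also has C7-Cl8 at 1.70 Å in the path's first minimum and C7-S9 measuring 1.75 Å at the path's end.

Next, the bonding. GFN2-xTB provided charges and Wiberg bond orders. The two bonds carry a bond order of 0.31 for C7-S9 in the transition state and a bond order of 0.97 for C7-Cl8.

Which partner gives electrons? The methanethiolate has given up charge at the saddle point, and the substrate has taken up charge at the saddle point.

How large is the barrier?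

The energies and geometries come from OrbMol v2, a neural network potential.

Barriers count from the two partners' complex, as gas-phase free energy (low modes after Grimme, 298 K, 1 atm), where nothing else is named.

The climb comes out as a 5.7 kcal/mol barrier. The blind guess of 14.0 kcal/mol for the barrier came out 8.3 kcal/mol too high. For the whole step, the calculation returns a reaction energy of -35.7 kcal/mol between the two end minima, where the products stay together as one complex. The path started from a single starting conformer. The potential imitates ωB97M-V/def2-TZVPD. To agree with DFT on similar steps, the energy of the saddle point was lowered by three tenths of a kcal/mol.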